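`Fc1ccccc1[C@:5]12[CH:2]=[CH:4][C@H:11]([CH:9]=[CH:8]1)[CH2:7][CH2:10]2`

Let us start with what is on the board. C5 is a bridgehead carbon, and it carries the ortho-fluorophenyl group. The other bridgehead, C11, carries a hydrogen. Three bridges join them: C2 and C4 with a double bond between them, C8 and C9 with another, and the saturated pair C10 and C7. The fluorine stands on the aryl ring and on none of the reacting atoms. Here is the step as drawn: `Fc1ccccc1[C@:5]12[CH:2]=[CH:4][C@H:11]([CH:9]=[CH:8]1)[CH2:7][CH2:10]2>>Fc1ccccc1-[c:5]1[cH:2][cH:4][cH:11][cH:9][cH:8]1.[CH2:7]=[CH2:10]`.

As drawn, from left to right, this step is a retro-Diels-Alder loss of an alkene from a bicyclooctadiene to an arene.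

C5-C10 and C11-C7 break, C7-C10 rises to a double bond, and the drawn products are a biaryl and ethylene.

The forecaster expected the new benzene ring to carry the reaction downhill. It argued that the price would be only two sigma bonds exchanged for two new pi bonds. It reasoned that two ordinary single bonds must loosen at the saddle point, and that the new ring would be only partly developed there. The aryl group on C5 should ease that saddle point slightly. The forecaster concluded that a barrier would remain in spite of that help.

Before any number goes on the board: energies are given in electronic energy at ωB97M-V/def2-TZVP//B3LYP-D3(BJ)/def2-SVP in the gas phase, unless something else is named, and a barrier is counted from the reactant at its lowest located minimum. For the saddle point we start from the bare electronic energy and write a barrier of 34.1 kcal/mol in electronic energy above the reactant at its lowest located minimum at ωB97M-V/def2-TZVP//B3LYP-D3(BJ)/def2-SVP in the gas phase. The blind forecast of 37.0 kcal/mol for the barrier in electronic energy above the reactant at its lowest located minimum at ωB97M-V/def2-TZVP//B3LYP-D3(BJ)/def2-SVP in the gas phase lies 2.9 kcal/mol over the calculated value.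

Now we walk through the kinds of energy. With zero-point energy included, we have a barrier of 31.7 kcal/mol in electronic energy with zero-point energy above the reactant at its lowest located minimum at ωB97M-V/def2-TZVP//B3LYP-D3(BJ)/def2-SVP in the gas phase. Enthalpy comes next, with a barrier of 32.0 kcal/mol in enthalpy above the reactant at its lowest located minimum at ωB97M-V/def2-TZVP//B3LYP-D3(BJ)/def2-SVP in the gas phase. Free energy brings us to a barrier of 31.4 kcal/mol in free energy (harmonic, 1 atm) above the reactant at its lowest located minimum at ωB97M-V/def2-TZVP//B3LYP-D3(BJ)/def2-SVP in the gas phase.

The treatment of low modes after Grimme places each vibration's entropy between that of a harmonic oscillator and that of a free rotor, closer to the rotor the softer the vibration, while zero-point energy and enthalpy stay harmonic. With that treatment we write a barrier of 31.4 kcal/mol in free energy (low modes after Grimme, 1 atm) above the reactant at its lowest located minimum at ωB97M-V/def2-TZVP//B3LYP-D3(BJ)/def2-SVP in the gas phase. Changing the standard state, we reach a barrier of 31.4 kcal/mol in free energy (harmonic, 1 M) above the reactant at its lowest located minimum at ωB97M-V/def2-TZVP//B3LYP-D3(BJ)/def2-SVP in the gas phase. With both changes in place, we have a barrier of 31.4 kcal/mol in free energy (low modes after Grimme, 1 M) above the reactant at its lowest located minimum at ωB97M-V/def2-TZVP//B3LYP-D3(BJ)/def2-SVP in the gas phase.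

Now the zero of the count. One more starting point goes on the board, and with it we write a barrier of 32.7 kcal/mol in electronic energy above the minimum at the reactant end of the path at ωB97M-V/def2-TZVP//B3LYP-D3(BJ)/def2-SVP in the gas phase.

Where does the step lead? We begin with a reaction energy in electronic energy between the minima at the two ends of the path at B3LYP-D3(BJ)/def2-SVP in the gas phase that comes to -11.7 kcal/mol. We add a reaction energy in electronic energy between the minima at the two ends of the path at ωB97M-V/def2-TZVP//B3LYP-D3(BJ)/def2-SVP in the gas phase that comes to -5.3 kcal/mol. We also note a reaction energy in electronic energy between the separate, relaxed molecules of the two sides at ωB97M-V/def2-TZVP//B3LYP-D3(BJ)/def2-SVP in the gas phase that comes to -1.3 kcal/mol. The blind forecast of -22.0 kcal/mol for the reaction energy in electronic energy between the separate, relaxed molecules of the two sides at ωB97M-V/def2-TZVP//B3LYP-D3(BJ)/def2-SVP in the gas phase lies 20.7 kcal/mol under the calculated value.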